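I start from the drawing: `N#CC[C:7]#[N+:1][S-:2].C/[N:9]=[CH:6]/CCC#N>>C[N:9]1[S:2][N:1]=[C:7](CC#N)[C@@H:6]1CCC#N`. On the left partner, C7 carries a cyanomethyl group and is drawn triple to N1. N1 bears the positive charge. S2 sits on N1 as the terminal atom and bears the negative charge. On the other partner, N9 carries a methyl group and is drawn double to C6. C6 carries one hydrogen and a cyanoethyl chain. Both side chains end in a cyano group.

As drawn, from left to right, this step is a 1,3-dipolar cycloaddition of a nitrile sulfide to an imine. This way round is computed here as a rival to the other one; whether partners of these two kinds take it in an experiment is not said here.

Now the right side of the drawing. The product as drawn holds a five-membered ring with one sulfur, two nitrogens and two carbons. N9 keeps its methyl group and is bonded to S2 and C6. C7 keeps its cyanomethyl group and is bonded to N1 and C6. C6 keeps its hydrogen and its chain, and it is a stereocentre as drawn.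

So I count the changes. C7 meets C6, and S2 meets N9. Those are the two new bonds, C7-C6 and S2-N9. C6-N9 drops to a single bond. C7-N1 is drawn triple on the left and double on the right. No bond breaks in the drawing.

Now I need conventions. From here on, energies are given in electronic energy at B3LYP-D3(BJ)/def2-SVP in the gas phase, unless something else is named, and a barrier is counted from the complex of the two partners. For the bonds, the bond orders are of Wiberg's kind, in the IAO basis.

I fix my eye on C7-C6 and S2-N9. In the calculation, at 4% of the stretch of the path in which the bonds change the electronic energy at B3LYP-D3(BJ)/def2-SVP in the gas phase is 10.5 kcal/mol above the complex of the two partners, with C7-C6 at 2.64 Å (bond order 0.05), S2-N9 at 2.82 Å (0.06).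

Where does the transition state lie? The transition state lies at 42% of the stretch of the path in which the bonds change.

How high is it? The climb comes out as a barrier of 18.3 kcal/mol in electronic energy above the complex of the two partners at B3LYP-D3(BJ)/def2-SVP in the gas phase. Beside it stands a barrier of 21.5 kcal/mol in electronic energy above the complex of the two partners at ωB97M-V/def2-TZVP//B3LYP-D3(BJ)/def2-SVP in the gas phase.

How far have the bond changes come at that saddle point? Judged by how far the bond changes have come at the transition state, 35% on average (under 40% early, over 60% late), the transition state is early; the per cent of the stretch says where it lies on the way, which is another measure. I note the shape too: the path runs in one stage.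

Then I look at C7-C6 and S2-N9 once more. The computed path has it that at 98% of the stretch of the path in which the bonds change the electronic energy at B3LYP-D3(BJ)/def2-SVP in the gas phase is 13.0 kcal/mol below the complex of the two partners, with C7-C6 at 1.57 Å (bond order 0.94), S2-N9 at 1.99 Å (0.85).

At 98% of that stretch the path is not yet at its end: the energy there lies 9.0 kcal/mol above the minimum at the product end of the path. The calculation gives a reaction energy of -22.0 kcal/mol in electronic energy between the minima at the two ends of the path at B3LYP-D3(BJ)/def2-SVP in the gas phase. On the same geometries the more reliable ωB97M-V/def2-TZVP gives this step a reaction energy of -33.2 kcal/mol.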